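The bonds to be made and broken can be read from the labelled reaction `CN(C)C(=O)[CH:2]=[N+:3]=[N-:4].C[C:9]([N+](=O)[O-])=[CH2:5]>>CN(C)C(=O)[C@@H:2]1[N:3]=[N:4][CH2:5][C@:9]1(C)[N+](=O)[O-]`. Two bonds form, C2-C9 and N4-C5, and no bond is drawn as breaking outright. Two other bonds change in order as drawn: C2-N3 drops to a single bond, and C9-C5 drops to a single bond. The left-hand molecule carries the diazo unit, a chain of C2, N3 and N4, with a formal positive charge on N3 and a formal negative charge on N4. The right-hand molecule is an alkene whose double bond joins C9 to the methylene carbon C5. As drawn, from left to right, this step is a 1,3-dipolar cycloaddition of a diazo compound to an alkene.

The atoms that react are the three of the diazo chain and the two of the alkene. C2 carries one hydrogen and the carbonyl carbon of a dimethylamide group, so the carbon end of the diazo chain stands next to a carbonyl group. N3 and N4 carry no substituent, and N4 is the terminal atom of the chain. On the alkene, C9 bears a methyl group and a nitro group, attached through the nitro nitrogen, and C5 bears two hydrogens and no other group. The drawn product fixes the pairing: C2 is joined to the substituted alkene carbon C9, and the terminal nitrogen N4 to the methylene carbon C5. Reading round the product from C2 gives N3, N4, C5, C9 and back to C2, so a five-membered ring closes, with C2 and C9 as neighbours. The N3-N4 link is drawn as a double bond on both sides of the arrow. In the product N3 and N4 carry no formal charge, while the nitro group keeps its formal charges. C2 and C9 are drawn as stereocentres, C2 with the dimethylamide group and its hydrogen, C9 with the methyl and nitro groups, and C5 is a ring methylene. At the saddle point the reacting atoms form a ring of five atoms, and the amide carbonyl group is s-trans to the reacting C2-N3 double bond.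

At B3LYP-D3(BJ)/def2-SVP in the gas phase: electronic energies, counted from the complex of the two partners; a bond's progress is the share made of its change in Wiberg bond order between the path's two ends. This step's barrier is 20.7 kcal/mol and its reaction energy -17.3 kcal/mol. The saddle point in numbers: C2-C9 2.27 Å (bond order 0.32) and N4-C5 2.08 Å (bond order 0.41). On the mean the two forming bonds have come 37% of their way at the saddle point; the 657 steps of its class computed alike show a median of 34%, eight of ten between 27% and 39%: this step lies inside that span. These steps split at their median reaction energy, -23.3 kcal/mol: the more downhill half has its saddle points at a median of 32%, the other half at 37%: in this class the bonds have come less far at the saddle points of the more downhill steps; this step is of the less downhill half. Three classes, computed alike and ordered by their median reaction energies, each with that median and, behind it, the median of how far the bonds have come at its saddle points: a 1,3-dipolar cycloaddition of a diazo compound to an alkyne, 233 steps: -44.0 kcal/mol, 27%; this step's class, 657 steps: -23.3 kcal/mol, 34%; a 1,5-electrocyclisation of a vinyldiazo compound to a 3H-pyrazole, 58 steps: -2.4 kcal/mol, 41%. Eight of ten or more of the steps of this step's class keep within 7 points of its median; allow for as much on a next step of the class; less far the more downhill that next step is. For steps of this kind the more reliable ωB97M-V/def2-TZVP puts the reaction energy about 8 kcal/mol lower than B3LYP-D3(BJ)/def2-SVP does, which would make it about -25 kcal/mol for this step. At ωB97M-V/def2-TZVP the median reaction energy for this step's class would be about -31 kcal/mol in place of -23.3 kcal/mol. At ωB97M-V/def2-TZVP the median reaction energy for the 1,5-electrocyclisation of a vinyldiazo compound to a 3H-pyrazole would be about -9 kcal/mol in place of -2.4 kcal/mol.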